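A: The forecaster could see the structures, the bonds that change, the level and the medium. It could see no number of the calculation. The step as drawn is `CO[B:4](OC)[C@H:3]1[CH:7]=[CH:1][CH:5]=[C:9]1F>>CO[B:4](OC)[C@@H:7]1[CH:3]=[C:9](F)[CH:5]=[CH:1]1`.

B: Walk me through the drawing.

A: The ring has five carbons. C3 carries B4, and B4 bears two methoxy groups. Fluorine stands on C9 on both sides of the arrow. B4-C7 forms and B4-C3 breaks. C3-C9 and C1-C5 rise to a double bond, while C7-C1 and C5-C9 drop to a single bond.

A: As drawn, from left to right, this step is a [1,5]-sigmatropic shift of a boryl group around a cyclopentadiene ring.

B: What did the forecaster imagine at the top of the path?

A: The forecaster pictured boron bridging C3 and C7 and bonded to both at once. It reasoned that the empty p orbital on boron should take up electron density from the arriving carbon. The leaving carbon would donate into that orbital in the same motion.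

B: What did it make of the two methoxy groups?

A: The forecaster reasoned that their oxygen lone pairs would donate strongly into that p orbital. It expected a poorer acceptor and a less stabilised bridge, so the barrier should be higher than with a more acidic boron.

B: And the shape of the bridge?

A: The forecaster judged that both boron-carbon bonds should be stretched beyond a normal single bond. It expected B4-C3 to be somewhat shorter than B4-C7. It judged the geometry central, with a near-symmetric bridge.

B: Then to the calculation. What sort of point does it locate?

A: The optimised structure has a single imaginary frequency of 410i cm-1. Along the path the bonds change in one stage.

B: How high does the path go?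

A: What follows is electronic energy at ωB97M-V/def2-TZVP on geometries from B3LYP-D3(BJ)/def2-SVP in the gas phase wherever nothing else is named, with each barrier counted from the reactant at its lowest located minimum. The shift comes with a -1.7 kcal/mol reaction energy in electronic energy between the separate, relaxed molecules of the two sides at ωB97M-V/def2-TZVP//B3LYP-D3(BJ)/def2-SVP in the gas phase. For the climb the calculation gives a barrier in electronic energy above the reactant at its lowest located minimum at ωB97M-V/def2-TZVP//B3LYP-D3(BJ)/def2-SVP in the gas phase that comes to 14.2 kcal/mol. The blind forecast of 17.0 kcal/mol for the barrier in electronic energy above the reactant at its lowest located minimum at ωB97M-V/def2-TZVP//B3LYP-D3(BJ)/def2-SVP in the gas phase came out 2.8 kcal/mol too high.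

B: Take the two bonds to boron one at a time.

A: For the bond that forms, the optimised structures give B4-C7 at 1.60 Å at the product end of the path and B4-C7 at 1.79 Å at the transition state. The forecast of 2.02 Å for B4-C7 came out 0.23 Å too long. For the bond that breaks, the same path gives B4-C3 at 1.60 Å at the reactant end of the path and B4-C3 at 1.79 Å at the transition state. The forecast of 1.92 Å for B4-C3 came out 0.13 Å too long, which counts as a hit. Side by side, B4-C7 at the transition state, 1.79 Å, and B4-C3, 1.79 Å, are about the same. For what comes next, bond orders are Wiberg bond orders in the IAO basis and charges are IAO charges, at B3LYP-D3(BJ)/def2-SVP.

B: What do the charges on boron and its two carbons do?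

A: Boron has 0.51 e on B4 at the reactant end of the path and 0.50 e on B4 at the transition state. The carbon it leaves has -0.29 e on C3 at the reactant end of the path and -0.26 e on C3 at the transition state. The carbon it reaches has -0.16 e on C7 at the reactant end of the path and -0.22 e on C7 at the transition state.

B: And the ring bonds?

A: Around the ring the saddle point has C3-C9 with a bond order of 1.27 and C1-C5 with a bond order of 1.45. Beside them stand C7-C1 with a bond order of 1.31 and C5-C9 with a bond order of 1.40.

B: How far have the two bonds to boron come?

A: The saddle point carries B4-C7 with a bond order of 0.50 and B4-C3 with a bond order of 0.50. B4-C7 stands at 55% of its change in bond order, and B4-C3 stands at 46% of its change in bond order. The two forming and breaking bonds have made 50% of their change in bond order on average. The blind forecast that the transition state would be central holds: the saddle point is central.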